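The methoxycarbonyloxy member: `COC(=O)OC[C:7]1([Cl:5])[N:1]=[N:6]1>>COC(=O)OC[C:7][Cl:5].[N:1]#[N:6]`. The propanoyl member: `CCC(=O)C[C:7]1([Cl:5])[N:1]=[N:6]1>>CCC(=O)C[C:7][Cl:5].[N:1]#[N:6]`. The two reactions shown share their class: either one, taken from left to right as drawn, is a loss of dinitrogen from a diazirine to a carbene.

The single change between the two structures is one group: a methoxycarbonyloxy group in the methoxycarbonyloxy member, a propanoyl group in the propanoyl member. The first is joined to the methylene carbon through an oxygen atom, the second through its carbonyl carbon. The left-hand side of each reaction holds one molecule, with a three-membered ring of C7, N1 and N6; C7 also bears Cl5 and the methylene carbon. The right-hand side holds two molecules: dinitrogen, made up of N1 and N6, and the carbene, whose carbene carbon C7 has Cl5 and the methylene carbon as its two bonded neighbours. In both members C7-N1 and C7-N6 break, and the ring is gone. N1-N6 is drawn as a double bond on the left-hand side and as a triple bond on the right-hand side. On both sides of each reaction, the changed group sits on the methylene carbon, and that carbon is bonded to C7. The group therefore stands on no atom whose bonds change, separated from C7 by that one carbon.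

Both reaction energies are defined alike: the difference between the separate, relaxed molecules of the two sides, with the left-hand side subtracted; neither the kind of energy nor the medium changes: each number is an electronic reaction energy in the gas phase; reactants and products keep the structures optimised at B3LYP-D3(BJ)/def2-SVP, at whichever level their energy is computed; reaction energies are ranked with their signs, the more negative being the lower, and not ranked at 1.0 kcal/mol or less apart. At M06-2X/def2-TZVP the reaction energy of the methoxycarbonyloxy member is 8.2 kcal/mol and that of the propanoyl member 10.2 kcal/mol; the two differ by 2.0 kcal/mol, with the methoxycarbonyloxy member the lower. At ωB97M-V/def2-TZVP the methoxycarbonyloxy member shows a reaction energy of 5.4 kcal/mol, the propanoyl member one of 7.6 kcal/mol: a difference of 2.2 kcal/mol, and the methoxycarbonyloxy member lies lower. The difference, the propanoyl member's reaction energy less the methoxycarbonyloxy member's, is itself a reaction energy: that of a formal exchange, the propanoyl member's reaction run forwards and the methoxycarbonyloxy member's run backwards. From M06-2X/def2-TZVP to ωB97M-V/def2-TZVP, -2.8 kcal/mol is the shift of the methoxycarbonyloxy member's reaction energy and -2.6 kcal/mol that of the propanoyl member's; that takes the difference from +2.0 kcal/mol to +2.2 kcal/mol: a change of 0.2 kcal/mol. For this class the count runs over 102 pairs, which draw on 78 reactions: one reaction energy shifts by 2.8 kcal/mol and a pair's difference by 0.2 kcal/mol (median sizes); in eight pairs out of ten the difference changes by 0.5 kcal/mol at most; a lower member can be named at M06-2X/def2-TZVP in 58 pairs: at ωB97M-V/def2-TZVP the same member is lower in 57, the other in none, and the call is too close in 1; this pair was itself counted for the class. For a pair of the class that was not counted, no correction is applied: the difference at M06-2X/def2-TZVP is taken over at ωB97M-V/def2-TZVP, and eight times out of ten that misses by 0.5 kcal/mol or less; the ranking is kept in 57 of 58 ranked pairs; for a single reaction energy the median shift is 2.8 kcal/mol: at least twice a difference's 0.2 kcal/mol; agreement between the two settings is counted; the accuracy of either level is a separate matter. Held against that rule, this pair's difference changes by 0.2 kcal/mol, within the rule's 0.5 kcal/mol; at M06-2X/def2-TZVP as at ωB97M-V/def2-TZVP, the lower reaction energy belongs to the methoxycarbonyloxy member.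

How often such an estimate holds was counted on some computed cases of the class; for further cases it may hold less often.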